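I start from the drawing: `C[N+:1](=[CH2:3])[N-:4]C(=O)C(F)(F)F.C/[CH:9]=[CH:2]\OC(F)(F)F>>C[N:1]1[CH2:3][C@@H:2](OC(F)(F)F)[C@@H:9](C)[N:4]1C(=O)C(F)(F)F`. In the left partner N1 stands in the middle, with a methyl group and a formal plus charge. C3 is a methylene end, double-bonded to N1. N4 carries the formal minus charge and a trifluoroacetyl group. In the right partner, C9 bears a methyl group and C2 bears a trifluoromethoxy group. As drawn, those two groups stand cis across the double bond.

The step drawn here, read from left to right, is a 1,3-dipolar cycloaddition of an azomethine imine to an alkene.

Now the bonds. The two ends of the left partner are C3 and N4, and the alkene offers C2 and C9. C3-C2 forms. N4-C9 forms. C3-N1 drops to a single bond, and so does C2-C9. The new ring runs through N1, C3, C2, C9 and N4. The saddle point between the two ends has the exo shape.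

I note where the structures come from. The saddle point and the minima on both sides were optimised at B3LYP-D3(BJ)/def2-SVP, and every other level here is a single point on those geometries. So I have three questions. How high is the barrier? What does each change of level do to it? What energy separates the two ends of the path?

The level is B3LYP-D3(BJ)/def2-SVP in the gas phase, the energies are given in electronic energy and a barrier is counted from the complex of the two partners, unless something else is named.

I take the shifts ahead of the barriers, and I begin with the dispersion term on its own. At B3LYP-D3(BJ)/def2-SVP, in electronic energy, the D3(BJ) dispersion term lowers the barrier, counted from the complex of the two partners, by 3.5 kcal/mol. Now the single points, one name after another. From B3LYP-D3(BJ)/def2-SVP to PBE0-D3(BJ)/def2-TZVP//B3LYP-D3(BJ)/def2-SVP the barrier, counted from the complex of the two partners, rises by 1.3 kcal/mol; both barriers are in electronic energy in the gas phase. I go on to the next name. From B3LYP-D3(BJ)/def2-SVP to ωB97M-V/def2-TZVP//B3LYP-D3(BJ)/def2-SVP the barrier, counted from the complex of the two partners, rises by 4.5 kcal/mol; both barriers are in electronic energy in the gas phase. Two levels remain, and they share a functional and differ in basis set. I take the one with the diffuse functions in its basis name. From B3LYP-D3(BJ)/def2-SVP to ωB97X-D/6-311+G(d,p)//B3LYP-D3(BJ)/def2-SVP the barrier, counted from the complex of the two partners, rises by 3.9 kcal/mol; both barriers are in electronic energy in the gas phase. Then its partner. From B3LYP-D3(BJ)/def2-SVP to ωB97X-D/def2-SVP//B3LYP-D3(BJ)/def2-SVP the barrier, counted from the complex of the two partners, rises by 1.9 kcal/mol; both barriers are in electronic energy in the gas phase.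

That settles the shifts, and I turn to the barriers themselves, in the same order of levels. The barrier in electronic energy above the complex of the two partners in the gas phase, always with the saddle point and the minima on both sides as optimised at B3LYP-D3(BJ)/def2-SVP, comes to 11.5 kcal/mol at B3LYP-D3(BJ)/def2-SVP, 15.0 kcal/mol at B3LYP/def2-SVP, 12.8 kcal/mol at PBE0-D3(BJ)/def2-TZVP, 16.0 kcal/mol at ωB97M-V/def2-TZVP, 15.4 kcal/mol at ωB97X-D/6-311+G(d,p) and 13.4 kcal/mol at ωB97X-D/def2-SVP.

Now the other end of the path, and the third question. I keep the order of levels once more. The step comes out with a -33.6 kcal/mol reaction energy at B3LYP-D3(BJ)/def2-SVP in the gas phase, in electronic energy, between the minima at the two ends of the path. Next in line stands a -30.2 kcal/mol reaction energy at B3LYP/def2-SVP//B3LYP-D3(BJ)/def2-SVP in the gas phase, in electronic energy, between the minima at the two ends of the path. I move to the next name and write down a -37.1 kcal/mol reaction energy at PBE0-D3(BJ)/def2-TZVP//B3LYP-D3(BJ)/def2-SVP in the gas phase, in electronic energy, between the minima at the two ends of the path. After it I have a -37.0 kcal/mol reaction energy at ωB97M-V/def2-TZVP//B3LYP-D3(BJ)/def2-SVP in the gas phase, in electronic energy, between the minima at the two ends of the path. The pair with the shared functional remains. One of them has a -37.2 kcal/mol reaction energy at ωB97X-D/6-311+G(d,p)//B3LYP-D3(BJ)/def2-SVP in the gas phase, in electronic energy, between the minima at the two ends of the path. The other closes my list with a -42.4 kcal/mol reaction energy at ωB97X-D/def2-SVP//B3LYP-D3(BJ)/def2-SVP in the gas phase, in electronic energy, between the minima at the two ends of the path.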